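`O=[C:4]1[O:7][CH2:6][CH:5]=[CH:3][C@H:2]1Cc1ccccc1`

Student: My notes give one saddle point for this loss of carbon dioxide, yet I keep meeting several barriers for it, so which number is the barrier?

Tutor: Look at the bonds C2-C4 and C6-O7 in `O=[C:4]1[O:7][CH2:6][CH:5]=[CH:3][C@H:2]1Cc1ccccc1>>O=[C:4]=[O:7].c1ccc(C/[CH:2]=[CH:3]\[CH:5]=[CH2:6])cc1`: both of them break. In the drawn structures C2-C3 rises to a double bond, C5-C6 rises to a double bond, O7-C4 rises to a double bond, and C3-C5 drops to a single bond. The reactant's ring has six members as drawn. Read round it and you meet C2, which carries the benzyl group, then C3, C5, the methylene carbon C6, O7 and the carbonyl carbon C4. C4 leaves with both its oxygens, and the four carbons C2, C3, C5 and C6 stay on as a chain with the benzyl group at one end.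

As drawn, from left to right, this step is a retro-hetero-Diels-Alder loss of carbon dioxide from a 3,6-dihydro-2-pyranone to a diene.

Three questions come from that picture. How high is the saddle point above the reactant? How much does that height move when the same structures are treated at other levels? Where does the step end?

Take the height. A barrier is a difference between two energies, so each number has to say what kind of energy it is and where it is counted from. In what comes now, energies are given in electronic energy at ωB97M-V/def2-TZVP//B3LYP-D3(BJ)/def2-SVP in the gas phase and a barrier is counted from the reactant at its lowest located minimum, unless something else is named. With that settled, the climb to the saddle point comes out as a barrier of 50.5 kcal/mol in electronic energy above the reactant at its lowest located minimum at ωB97M-V/def2-TZVP//B3LYP-D3(BJ)/def2-SVP in the gas phase. That is one correct answer to your question, and others stand beside it.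

Now hold the geometries fixed and change the way the energy is worked out. One set of structures, the saddle point and the minima on both sides as optimised at B3LYP-D3(BJ)/def2-SVP, gives a barrier in electronic energy above the reactant at its lowest located minimum in the gas phase of 44.9 kcal/mol at B3LYP-D3(BJ)/def2-SVP, 44.7 kcal/mol at B3LYP/6-31G(d), 52.0 kcal/mol at M06-2X/def2-TZVP, 48.1 kcal/mol at PBE0-D3(BJ)/def2-TZVP and 50.5 kcal/mol at ωB97M-V/def2-TZVP. Each of those values belongs to the same saddle point. Next, set each against the level that produced the geometries. For the first comparison, set against B3LYP-D3(BJ)/def2-SVP, B3LYP/6-31G(d)//B3LYP-D3(BJ)/def2-SVP moves the barrier, counted from the reactant at its lowest located minimum, by 0.2 kcal/mol: the two values count as about the same; both barriers are in electronic energy in the gas phase. For the second, set against B3LYP-D3(BJ)/def2-SVP, PBE0-D3(BJ)/def2-TZVP//B3LYP-D3(BJ)/def2-SVP raises the barrier, counted from the reactant at its lowest located minimum, by 3.2 kcal/mol; both barriers are in electronic energy in the gas phase. For the third, set against B3LYP-D3(BJ)/def2-SVP, M06-2X/def2-TZVP//B3LYP-D3(BJ)/def2-SVP raises the barrier, counted from the reactant at its lowest located minimum, by 7.1 kcal/mol; both barriers are in electronic energy in the gas phase.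

Last, the other side of the saddle point, where carbon dioxide and the diene `C=C/C=C\Cc1ccccc1` stand. The step ends with a reaction energy of -0.6 kcal/mol in electronic energy between the minima at the two ends of the path at B3LYP-D3(BJ)/def2-SVP in the gas phase. The step closes with a reaction energy of 0.3 kcal/mol in electronic energy between the minima at the two ends of the path at ωB97M-V/def2-TZVP//B3LYP-D3(BJ)/def2-SVP in the gas phase.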